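`C/[C:4](c1c(F)c(F)c(F)c(F)c1F)=[S+:8]\[O-:1].N#C[C:5]#[C:2]C#N>>C[C@@:4]1(c2c(F)c(F)c(F)c(F)c2F)[S:8][O:1][C:2](C#N)=[C:5]1C#N`

`C/[C:4](C1CC1)=[S+:8]\[O-:1].N#C[C:5]#[C:2]C#N>>C[C@:4]1(C2CC2)[S:8][O:1][C:2](C#N)=[C:5]1C#N`

The two reactions drawn here belong to one class: read from left to right, each is a 1,3-dipolar cycloaddition of a sulfine (a thiocarbonyl oxide) to an alkyne.

The two drawings differ at one place, the group on C4: the pentafluorophenyl member has a benzene ring there with five fluorine atoms, joined through its one carbon that bears no fluorine, and the cyclopropyl member has a three-membered ring of carbons, joined through one of them. Everything else is shared. The sulfine is a chain of three atoms, C4, S8 and O1, with C4 double-bonded to S8, a formal plus charge on S8 and a formal minus charge on O1. C4 also holds a methyl group. The alkyne is the same molecule in both reactions: a triple bond between C5 and C2, with a cyano group on each of these two carbons.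

In both reactions two bonds form, C4-C5 and O1-C2. C4-S8 drops to a single bond, and C5-C2 drops to a double bond. No link between atoms is lost outright. The changed group sits directly on a reacting atom, C4, the carbon that takes up the new bond to C5. Each product is a five-membered ring of C4, S8, O1, C2 and C5, with sulfur and oxygen side by side. C2 and C5 each keep their cyano group, and C4 holds the methyl group and the pentafluorophenyl or cyclopropyl group.

Two barriers that lie 1.0 kcal/mol or less apart count as too close to call; either member's barrier starts from the separated molecules; all barriers here come from one level, B3LYP-D3(BJ)/def2-SVP, in the gas phase; one set of geometries, from B3LYP-D3(BJ)/def2-SVP, serves both kinds of energy, and the harmonic frequencies come from there too; a free energy here means 298.15 K and an ideal gas at 1 atm for every molecule; at the saddle point the two molecules move as one: of two molecules' translation and rotation only one molecule's is left, and the free energy counts that loss where the electronic energy does not. For the pentafluorophenyl member the barrier in electronic energy is 8.8 kcal/mol, for the cyclopropyl member it is 6.1 kcal/mol; the gap is 2.7 kcal/mol, and the lower barrier is the cyclopropyl member's. In free energy, the pentafluorophenyl member has a barrier of 21.5 kcal/mol and the cyclopropyl member one of 18.1 kcal/mol, a gap of 3.4 kcal/mol with the cyclopropyl member as the lower. The pentafluorophenyl member's barrier moves by +12.7 kcal/mol from electronic energy to free energy, the cyclopropyl member's by +12.0 kcal/mol; with its sign, as the cyclopropyl member's barrier less the pentafluorophenyl member's, the gap reads -2.7 kcal/mol and then -3.4 kcal/mol: a move of 0.7 kcal/mol. Taking the counted pairs of the class together, 562 pairs of 457 reactions, a barrier's move has a median size of 13.5 kcal/mol, a gap's move one of 0.4 kcal/mol, and eight of ten gaps move by no more than 0.7 kcal/mol; 276 of the pairs have a gap that is called in electronic energy: in free energy the order is kept in 221 of these, turned round in none and too close to call in 55; this pair is one of those counted. As for a further pair of this class, what the gap is in electronic energy serves as the estimate in free energy, and 0.7 kcal/mol is what eight of ten keep within; a single barrier is another matter: its median move, 13.5 kcal/mol, is at least twice the gap's, 0.4 kcal/mol; how true the harmonic treatment is lies outside these numbers. This pair's gap moves by 0.7 kcal/mol, within the 0.7 kcal/mol that eight of ten keep; the pair's order holds: the cyclopropyl member has the lower barrier in electronic energy and in free energy.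

How often such an estimate holds was counted on some computed cases of the class; for further cases it may hold less often.

Oxidised sulfur needs a larger basis than def2-SVP. Outside that comparison, on the same geometries, the more reliable ωB97M-V/def2-TZVP gives electronic barriers of 18.1 kcal/mol for the pentafluorophenyl member and 15.0 kcal/mol for the cyclopropyl member.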